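Consider the ring closure `C[C:2](C)=[C:9](O)/[CH:1]=[CH:4]\C>>C[C:2]1(C)[C:9](O)=[CH:1][CH:4]1C`, treated at B3LYP-D3(BJ)/def2-SVP in the gas phase. What barrier does this level give, as electronic energy counted from the minimum at the reactant end of the path, and how long is the forming bond C2-C4 at the transition state?

In the open chain `C/[CH:4]=[CH:1]\[C:9](O)=[C:2](C)C` two double bonds are joined through C9-C1, with C2 and C4 as the ends. C2-C4 forms, so a ring of four atoms closes. C9-C2 drops to a single bond, C9-C1 rises to a double bond, and C1-C4 drops to a single bond.

From the structures the forecaster reasoned by way of the unsubstituted closure, whose climb should equal the barrier of the reverse opening plus the energy that the ring costs. The substituents of the open form were expected to destabilize it and so to bring the climb somewhat below that of the parent. The new bond was expected to be still long at the saddle point, stretched slightly beyond the parent value by the two methyl groups at one end.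

On the barrier, the blind forecast of 40.0 kcal/mol for the barrier in electronic energy above the minimum at the reactant end of the path came out 5.9 kcal/mol too low. On the distance, the blind forecast of 2.20 Å for C2-C4 at the transition state came out 0.06 Å too short, which counts as a hit. At that geometry, C2-C4 has come 51% of the way from its reactant to its product Wiberg bond order, and the transition state is central.

To sum up, the barrier is 45.9 kcal/mol in electronic energy, counted from the reactant, at B3LYP-D3(BJ)/def2-SVP in the gas phase. At the saddle point C2-C4 is 2.26 Å.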